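`C[S@@:3](=[O:4])[CH2:2][CH2:6]CC#N`

The sulfur S3 of this sulfoxide carries a methyl group, the oxygen O4 and the methylene carbon C2. C2 is joined to C6, and C6 bears the hydrogen H6 and a cyanomethyl group. The step as drawn is `C[S@@:3](=[O:4])[CH2:2][CH2:6]CC#N>>C[S:3][OH:4].N#CC[CH:6]=[CH2:2]`.

As drawn, from left to right, this step is a sulfoxide syn elimination.

As drawn, the H6-O4 bond forms, H6-C6 and C2-S3 break, and C6-C2 rises to a double bond. The forecaster pictured O4 taking H6 from C6 in one cyclic transition state. The forecaster reasoned that the cyano group was too remote from the new double bond to conjugate with it. It reasoned that the methyl group on sulfur would offer no help on that side. The forecaster expected a barrier close to the generic value for a dialkyl sulfoxide. For the reaction energy, the forecaster judged that turning the semipolar sulfur-oxygen double bond into a single bond would be costly. It concluded that the bonds gained should not repay the bonds lost in electronic energy.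

The level is ωB97M-V/def2-TZVP//B3LYP-D3(BJ)/def2-SVP in the gas phase and the energies are given in electronic energy, unless something else is named; a barrier is counted from the reactant at its lowest located minimum. For this step the calculation finds a 35.2 kcal/mol barrier in electronic energy above the reactant at its lowest located minimum at ωB97M-V/def2-TZVP//B3LYP-D3(BJ)/def2-SVP in the gas phase. The blind forecast of 28.0 kcal/mol for the barrier in electronic energy above the reactant at its lowest located minimum at ωB97M-V/def2-TZVP//B3LYP-D3(BJ)/def2-SVP in the gas phase lies 7.2 kcal/mol under the calculated value.

The same saddle point can be quoted in several ways. Across the levels of this study, the barrier in electronic energy above the reactant at its lowest located minimum in the gas phase, always with the saddle point and the minima on both sides as optimised at B3LYP-D3(BJ)/def2-SVP, comes to 22.6 kcal/mol at B3LYP-D3(BJ)/def2-SVP, 27.9 kcal/mol at B3LYP/6-31G(d), 30.0 kcal/mol at M06-2X/6-31G(d), 35.5 kcal/mol at ωB97X-D/def2-TZVP and 35.2 kcal/mol at ωB97M-V/def2-TZVP. Taken one at a time, going from B3LYP-D3(BJ)/def2-SVP to B3LYP/6-31G(d)//B3LYP-D3(BJ)/def2-SVP, in electronic energy in the gas phase, raises the barrier, counted from the reactant at its lowest located minimum, by 5.3 kcal/mol, and going from B3LYP-D3(BJ)/def2-SVP to M06-2X/6-31G(d)//B3LYP-D3(BJ)/def2-SVP, in electronic energy in the gas phase, raises the barrier, counted from the reactant at its lowest located minimum, by 7.4 kcal/mol. Likewise, going from B3LYP-D3(BJ)/def2-SVP to ωB97X-D/def2-TZVP//B3LYP-D3(BJ)/def2-SVP, in electronic energy in the gas phase, raises the barrier, counted from the reactant at its lowest located minimum, by 12.9 kcal/mol.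

The medium is the last thing varied here. Going from the gas phase to a conductor-like polarizable continuum model of acetonitrile at B3LYP-D3(BJ)/def2-SVP, in electronic energy, raises the barrier, counted from the reactant at its lowest located minimum, by 4.9 kcal/mol, and going from the gas phase to the SMD (solvation model based on density) continuum model of acetonitrile at B3LYP-D3(BJ)/def2-SVP, in electronic energy, raises the barrier, counted from the reactant at its lowest located minimum, by 4.3 kcal/mol. In the same way, going from the gas phase to a conductor-like polarizable continuum model of toluene at B3LYP-D3(BJ)/def2-SVP, in electronic energy, raises the barrier, counted from the reactant at its lowest located minimum, by 2.6 kcal/mol, and going from the gas phase to the SMD (solvation model based on density) continuum model of toluene at B3LYP-D3(BJ)/def2-SVP, in electronic energy, raises the barrier, counted from the reactant at its lowest located minimum, by 2.0 kcal/mol.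

What remains is where the step leads. The path ends in a 12.8 kcal/mol reaction energy in electronic energy between the minima at the two ends of the path at ωB97M-V/def2-TZVP//B3LYP-D3(BJ)/def2-SVP in the gas phase. The same two minima carry a 2.8 kcal/mol reaction energy in electronic energy between the minima at the two ends of the path at B3LYP-D3(BJ)/def2-SVP in the gas phase. The separated molecules give a 19.3 kcal/mol reaction energy in electronic energy between the separate, relaxed molecules of the two sides at ωB97M-V/def2-TZVP//B3LYP-D3(BJ)/def2-SVP in the gas phase. The blind forecast of 10.0 kcal/mol for the reaction energy in electronic energy between the separate, relaxed molecules of the two sides at ωB97M-V/def2-TZVP//B3LYP-D3(BJ)/def2-SVP in the gas phase lies 9.3 kcal/mol under the calculated value.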